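`c1cncc([C:5]([CH2:1][CH2:4][CH:7]=[CH2:9])=[CH2:2])c1`

Six atoms make up the ring in which the bonds change at the saddle point, and in the calculation this ring is a chair: C1, C4, C7, C9, C2 and C5, in that sequence around it. The reaction as drawn is `c1cncc([C:5]([CH2:1][CH2:4][CH:7]=[CH2:9])=[CH2:2])c1>>c1cncc([C:5](=[CH2:1])[CH2:2][CH2:9][CH:7]=[CH2:4])c1`.

What does the left side contain? C5 carries three things: a ring that holds one nitrogen, bonded through the carbon next but one to that nitrogen; the methylene end C2, joined to C5 by a double bond; and the methylene C1. C1 is bonded to a second methylene, C4. C4 is bonded to C7, and C7 is joined by a double bond to the terminal methylene C9. Two carbon-carbon double bonds therefore stand at the two ends of a chain of six carbons, with the single bond C1-C4 at its centre. The nitrogen ring hangs on C5 and has no atom among the six of the chair.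

Which bonds have to change? The two chain ends, C2 and C9, are the atoms that meet, and C9-C2 forms. C4-C1 breaks in the same step. On one side C7-C4 rises to a double bond and C9-C7 drops to a single bond. On the other side C1-C5 rises to a double bond and C5-C2 drops to a single bond.

What stands on the right side? C5 still bears the nitrogen ring, and its double bond now runs to C1, a methylene end. C2 is now a chain methylene, bonded to C5 and to C9. C9 is bonded to C7, and C7 carries the double bond to C4, a terminal methylene. Without labels this is the reactant again, `C=CCCC(=C)c1cccnc1`. The step carries the compound into itself: C1 and C2 trade places, and so do C4 and C9.

How high is the chair saddle point on the path between these two ends?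

No structure was relaxed in a solvent: each number there rests on single points at the gas-phase geometries and is set against the gas phase; energies are electronic, at B3LYP-D3(BJ)/def2-SVP, the barrier counted from the minimum at the reactant end of the path; 0.5 kcal/mol or less counts as about the same. The calculation finds a barrier of 30.0 kcal/mol in the gas phase for this step.

Acetonitrile lowers the barrier by 0.4 kcal/mol in the conductor-like model and lowers it by 1.6 kcal/mol in SMD: the first counts as about the same as in the gas phase.

Toluene lowers the barrier by 0.2 kcal/mol in the conductor-like model and lowers it by 1.4 kcal/mol in SMD: the first counts as about the same as in the gas phase.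

Acetonitrile and toluene leave the barrier about where the other does, 0.2 kcal/mol apart, both in the conductor-like model.

By charge is meant the IAO charge.

The labelled atoms are, as drawn, C5 with the nitrogen ring on it, the methylenes C1, C2, C4 and C9, and the methine C7, and at them C9-C2 forms, C4-C1 breaks, C7-C4 and C1-C5 rise to double bonds, and C9-C7 and C5-C2 drop to single bonds.

Signs aside, the labelled atoms bear about as much charge at the transition state as at the reactant end of the path. Take 100 steps computed alike whose labelled atoms bear about as much charge, signs aside, at the transition state: acetonitrile in the conductor-like model lowers the barrier in 51 of them, leaves it about the same in 33 and raises it in 16; this step is among the 33 with about the same barrier; in SMD acetonitrile lowers this step's barrier.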